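`CC(C)[N+:3](=[CH2:6])[B-:1](F)(F)[CH2:7]/[CH:2]=[CH:5]/C`

The ring in which the bonds change has six atoms, B1, N3, C6, C5, C2 and C7, and the step runs `CC(C)[N+:3](=[CH2:6])[B-:1](F)(F)[CH2:7]/[CH:2]=[CH:5]/C>>CC(C)[N:3]([CH2:6][C@H:5](C)[CH:2]=[CH2:7])[B:1](F)F`. As drawn, from left to right, this step is a transfer of the allyl group from boron to the imine carbon within the adduct of an allylborane with an imine, over a ring of six, giving an aminoborane. On the left, N3 carries a formal positive charge and B1 a formal negative one; B1 holds two fluorines and the chain that starts at C7, and N3 is doubly bonded to C6. On the right, both formal charges are gone. Reading the two sides against each other, C5-C6 forms and C7-B1 breaks. C5-C2 drops to a single bond, C2-C7 rises to a double bond, and N3-C6 drops to a single bond. In the calculation the transition state is a chair: the six atoms of the ring lie roughly as in the chair form of cyclohexane, not as in its boat form.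

How high is the barrier of this saddle point? From where is it counted, and how far does the number move when other levels are applied to the same geometries? Throughout, the level is ωB97M-V/def2-TZVP//B3LYP-D3(BJ)/def2-SVP in the gas phase, the energies are given in electronic energy and a barrier is counted from the reactant at its lowest located minimum, unless something else is named. The calculation puts the step at a 10.6 kcal/mol barrier in electronic energy above the reactant at its lowest located minimum at ωB97M-V/def2-TZVP//B3LYP-D3(BJ)/def2-SVP in the gas phase.

One molecule stands on the left of the step, and the count starts from that molecule. The minimum at the reactant end of the path is a starting point of its own, and from there the count arrives at a 10.6 kcal/mol barrier in electronic energy above the minimum at the reactant end of the path at ωB97M-V/def2-TZVP//B3LYP-D3(BJ)/def2-SVP in the gas phase.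

Now the levels, side by side: on the geometries optimised at B3LYP-D3(BJ)/def2-SVP, the saddle point's and those of the minima on both sides, the barrier in electronic energy above the reactant at its lowest located minimum in the gas phase comes to 7.5 kcal/mol at B3LYP-D3(BJ)/def2-SVP, 7.4 kcal/mol at B3LYP-D3(BJ)/6-31G(d), 9.0 kcal/mol at B3LYP-D3(BJ)/def2-TZVP, 10.0 kcal/mol at M06-2X/def2-TZVP and 10.6 kcal/mol at ωB97M-V/def2-TZVP. Set against the level of the geometry itself, from B3LYP-D3(BJ)/def2-SVP to B3LYP-D3(BJ)/6-31G(d)//B3LYP-D3(BJ)/def2-SVP the barrier, counted from the reactant at its lowest located minimum, moves by 0.1 kcal/mol: the two values count as about the same; both barriers are in electronic energy in the gas phase. Staying with that functional, from B3LYP-D3(BJ)/def2-SVP to B3LYP-D3(BJ)/def2-TZVP//B3LYP-D3(BJ)/def2-SVP the barrier, counted from the reactant at its lowest located minimum, rises by 1.5 kcal/mol; both barriers are in electronic energy in the gas phase. With another functional, from B3LYP-D3(BJ)/def2-SVP to M06-2X/def2-TZVP//B3LYP-D3(BJ)/def2-SVP the barrier, counted from the reactant at its lowest located minimum, rises by 2.5 kcal/mol; both barriers are in electronic energy in the gas phase.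

Where does the step lead? The product `[CH2:7]=[CH:2][C@@H:5](C)[CH2:6][N:3]([B:1](F)F)C(C)C` has C5 bonded to C6, and its double bond lies between C2 and C7 at the end of the chain. The path ends with a -20.4 kcal/mol reaction energy in electronic energy between the minima at the two ends of the path at B3LYP-D3(BJ)/def2-SVP in the gas phase. The step closes with a -22.3 kcal/mol reaction energy in electronic energy between the minima at the two ends of the path at ωB97M-V/def2-TZVP//B3LYP-D3(BJ)/def2-SVP in the gas phase.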